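The forecaster saw only the structures, the bonds that change, the level and the medium; the numbers of the calculation stayed hidden from it. The reaction as drawn is `[CH:7]#[N+:4][NH-:9].Clc1ccccc1C[C:3]#[CH:1]>>Clc1ccccc1C[c:3]1[nH:9][n:4][cH:7][cH:1]1`. As drawn, from left to right, this step is a 1,3-dipolar cycloaddition of a nitrile imine to an alkyne. Partner A is `[CH:7]#[N+:4][NH-:9]`, which bears N4, C7 and N9, and partner B is `[CH:1]#[C:3]Cc1ccccc1Cl`, which bears C1 and C3. On partner A the chain runs C7, N4, N9, and each end of it carries one hydrogen. On partner B the terminal carbon C1 has its hydrogen, and C3 carries a methylene group leading to a benzene ring with a chlorine next to the point of attachment. C7 joins C1 and N9 joins C3, so two new bonds close a ring of five atoms.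

The forecaster reasoned that partner A was unsubstituted and that the ring closure should release a great deal of energy. From those two points it expected a low barrier. It also expected an early transition state in which both forming bonds were still long. The forecaster argued that the group on C3 should push the approaching N9 away. It also reasoned that bonding to the terminal carbon C1 should be intrinsically favoured. The carbon-carbon bond should therefore be more developed than the nitrogen-carbon bond at that point.

Now for the optimised structures. In the calculation, the path runs in one stage. The saddle point has C7-C1 measuring 2.31 Å at the transition state. The forecast of 2.22 Å for C7-C1 turned out 0.09 Å too short, which counts as a hit. On the nitrogen side the structure has N9-C3 measuring 2.46 Å. The forecast of 2.48 Å for N9-C3 turned out 0.02 Å too long, which counts as a hit. For scale, the finished ring has C7-C1 measuring 1.42 Å at the product end of the path and N9-C3 measuring 1.36 Å.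

Next come the bonds themselves, where bond orders are Wiberg bond orders in the IAO basis and charges are IAO charges, at B3LYP-D3(BJ)/def2-SVP. The bond order of C7-C1 at the transition state, 0.24, is larger than that of N9-C3, 0.18. Inside the partners, the same structure has an N4-N9 bond order of 1.49 at the transition state, a C7-N4 bond order of 2.13 and a C1-C3 bond order of 2.64. At one end of the chain the calculation has a charge of -0.23 e on C7 at the reactant end of the path and a charge of -0.14 e on C7 at the transition state. The other end carries a charge of -0.41 e on N9 at the reactant end of the path and a charge of -0.37 e on N9 at the transition state. C7-C1 has covered 18% of the way to its product bond order, and N9-C3 has covered 14% of the way to its product bond order. The two forming bonds have made 16% of their change in bond order on average. The pair has a synchronicity of 0.87 at the transition state. The blind forecast that the transition state would be early holds: this is an early transition state.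

How high is the climb to that structure, and what goes into it? For the energies, here the level is ωB97M-V/def2-TZVP//B3LYP-D3(BJ)/def2-SVP in the gas phase, energies are told in enthalpy and a barrier is measured from the separated molecules, save where something else is named. Start with the cost of bending the two molecules into shape. Getting there takes 10.2 kcal/mol of electronic energy to distort partner A into its transition-state shape at B3LYP-D3(BJ)/def2-SVP in the gas phase. The other molecule needs 6.5 kcal/mol of electronic energy to distort partner B into its transition-state shape at B3LYP-D3(BJ)/def2-SVP in the gas phase. On the other side of the ledger stands an electronic interaction energy of -9.7 kcal/mol between the two distorted partners at the transition state at B3LYP-D3(BJ)/def2-SVP in the gas phase. Looking past the saddle point to the finished ring, the step has a reaction energy that comes to -106.4 kcal/mol in enthalpy between the separate, relaxed molecules of the two sides at ωB97M-V/def2-TZVP//B3LYP-D3(BJ)/def2-SVP in the gas phase.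

Solvent is the next question for anyone planning this reaction. The figure to hold in mind is a barrier that comes to 6.9 kcal/mol in electronic energy above the separated molecules at B3LYP-D3(BJ)/def2-SVP in the gas phase. At B3LYP-D3(BJ)/def2-SVP, in electronic energy, a conductor-like polarizable continuum model of acetonitrile in place of the gas phase raises the barrier, counted from the separated molecules, by 1.5 kcal/mol. At B3LYP-D3(BJ)/def2-SVP, in electronic energy, the SMD (solvation model based on density) continuum model of toluene in place of the gas phase moves the barrier, counted from the separated molecules, by 0.2 kcal/mol: the two values count as about the same.

Last comes the barrier itself, method by method. Keeping the structures of the saddle point and of the minima on both sides as B3LYP-D3(BJ)/def2-SVP gave them, the barrier in enthalpy above the separated molecules in the gas phase is 7.5 kcal/mol at B3LYP-D3(BJ)/def2-SVP, 11.1 kcal/mol at B3LYP/6-31G(d), 9.3 kcal/mol at B3LYP-D3(BJ)/def2-TZVP, 8.7 kcal/mol at PBE0-D3(BJ)/def2-TZVP and 10.5 kcal/mol at ωB97M-V/def2-TZVP. The blind forecast of 11.0 kcal/mol for the barrier in enthalpy above the separated molecules at ωB97M-V/def2-TZVP//B3LYP-D3(BJ)/def2-SVP in the gas phase turned out 0.5 kcal/mol too high, which counts as a hit.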